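`C1C[N+:5]([O-:6])=[CH:8]C1.C[C:3]([N+](=O)[O-])=[CH2:2]`

The ring in which the bonds change has five atoms, O6, N5, C8, C2 and C3, and the reaction as drawn shows where each of them comes from: `C1C[N+:5]([O-:6])=[CH:8]C1.C[C:3]([N+](=O)[O-])=[CH2:2]>>C[C@:3]1([N+](=O)[O-])[O:6][N:5]2CCC[C@H:8]2[CH2:2]1`. As drawn, from left to right, this step is a 1,3-dipolar cycloaddition of a nitrone to an alkene.

What can be read off the drawing before anything is computed? In `[O-:6][N+:5]1=[CH:8]CCC1`, O6 is bonded to N5; O6 carries a negative formal charge, and N5 carries a positive one and a double bond to C8. In `[CH2:2]=[C:3](C)[N+](=O)[O-]`, the methylene end C2 is double-bonded to C3, and C3 bears a methyl group and the nitro group. Two bonds form, C8-C2 and O6-C3. C8-N5 drops to a single bond. C2-C3 drops to a single bond. The saddle point between these two ends is the endo one, with the nitro group as the reference.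

How high is that saddle point? The question is still incomplete. A height needs a kind of energy, a zero, a method and a medium, so these have to be known before any number means anything. Start with the convention: what follows is electronic energy at ωB97M-V/def2-TZVP on geometries from B3LYP-D3(BJ)/def2-SVP in the gas phase, with each barrier counted from the separated molecules, wherever nothing else is named. On that footing, the climb to the saddle point is a barrier of 6.4 kcal/mol at ωB97M-V/def2-TZVP//B3LYP-D3(BJ)/def2-SVP in the gas phase, in electronic energy, above the separated molecules.

Is that the number to quote? What has to be known next is what the zero-point energy does to it. Counted with that term, the step has a barrier of 8.0 kcal/mol at ωB97M-V/def2-TZVP//B3LYP-D3(BJ)/def2-SVP in the gas phase, in electronic energy with zero-point energy, above the separated molecules. Enthalpy is the next kind to examine, and here the calculation brings a barrier of 7.4 kcal/mol at ωB97M-V/def2-TZVP//B3LYP-D3(BJ)/def2-SVP in the gas phase, in enthalpy, above the separated molecules.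

The free energy of activation is the free energy of the saddle point minus the free energy of the separated molecules, each taken in the same standard state. Two choices hide in that definition: how the low modes are handled, and which standard state applies. Take the harmonic treatment first, which gives a barrier of 21.3 kcal/mol at ωB97M-V/def2-TZVP//B3LYP-D3(BJ)/def2-SVP in the gas phase, in free energy (harmonic, 1 atm), above the separated molecules. What happens when the low modes are treated after Grimme? The step then has a barrier of 21.5 kcal/mol at ωB97M-V/def2-TZVP//B3LYP-D3(BJ)/def2-SVP in the gas phase, in free energy (low modes after Grimme, 1 atm), above the separated molecules.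

And the standard state? The harmonic treatment on the molar scale comes to a barrier of 19.4 kcal/mol at ωB97M-V/def2-TZVP//B3LYP-D3(BJ)/def2-SVP in the gas phase, in free energy (harmonic, 1 M), above the separated molecules. The Grimme treatment on that scale comes to a barrier of 19.6 kcal/mol at ωB97M-V/def2-TZVP//B3LYP-D3(BJ)/def2-SVP in the gas phase, in free energy (low modes after Grimme, 1 M), above the separated molecules. Each of these numbers belongs to the one saddle point.

Where does the step lead? The path has a reaction energy of -25.7 kcal/mol at ωB97M-V/def2-TZVP//B3LYP-D3(BJ)/def2-SVP in the gas phase, in electronic energy, between the minima at the two ends of the path. It also has a reaction energy of -18.8 kcal/mol at B3LYP-D3(BJ)/def2-SVP in the gas phase, in electronic energy, between the minima at the two ends of the path.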